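`c1ccc([N+:4](=[CH2:7])[O-:6])cc1.OC[C:2]#[CH:3]`

Two bonds have to be made, C7-C3 and O6-C2, and a sceptic checks both against the drawing: `c1ccc([N+:4](=[CH2:7])[O-:6])cc1.OC[C:2]#[CH:3]>>OC[C:2]1=[CH:3][CH2:7][N:4](c2ccccc2)[O:6]1`. The step drawn here, read from left to right, is a 1,3-dipolar cycloaddition of a nitrone to an alkyne. Take the nitrone `[CH2:7]=[N+:4]([O-:6])c1ccccc1` atom by atom. N4 carries the phenyl ring and the formal positive charge; it is doubly bonded to the methylene carbon C7 and singly bonded to O6, which carries the formal negative charge. Now the alkyne `[CH:3]#[C:2]CO`. C2 and C3 share the triple bond, C3 carries one hydrogen, and C2 carries the hydroxymethyl group. The labels leave no choice in the drawing: C7 goes onto C3, and O6 goes onto C2.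

The drawn ring of `OC[C:2]1=[CH:3][CH2:7][N:4](c2ccccc2)[O:6]1` holds five atoms. In it C7-N4 drops to a single bond, C3-C2 stands as a double bond, O6 stands between N4 and C2, and the hydroxymethyl group stands on C2, next to O6. The phenyl ring stays on N4 on both sides of the arrow. That much anyone can read off the drawing; the rest needs numbers, and numbers need their terms.

For all that comes now, the level is B3LYP-D3(BJ)/def2-SVP in the gas phase, the energies are given in electronic energy and a barrier is counted from the complex of the two partners, unless something else is named. In the same way, bond orders are Wiberg bond orders in the IAO basis.

How far apart stand C7 and C3, and O6 and C2, at a point on the way up? 25% of the way along the stretch of the path in which the bonds change, the electronic energy at B3LYP-D3(BJ)/def2-SVP in the gas phase lies 11.3 kcal/mol above the complex of the two partners; C7-C3 measures 2.27 Å (bond order 0.23), O6-C2 measures 2.38 Å (0.15).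

Where does the transition state lie? The transition state lies at 36% of the stretch of the path in which the bonds change. What do C7-C3 and O6-C2 measure there? 36% of the way along the stretch of the path in which the bonds change, the electronic energy at B3LYP-D3(BJ)/def2-SVP in the gas phase lies 12.7 kcal/mol above the complex of the two partners; C7-C3 measures 2.11 Å (bond order 0.39), O6-C2 measures 2.29 Å (0.24).

And how high is the barrier, counted properly? The calculation gives a 12.7 kcal/mol barrier in electronic energy above the complex of the two partners at B3LYP-D3(BJ)/def2-SVP in the gas phase. Beside it stands a 16.2 kcal/mol barrier in electronic energy above the complex of the two partners at ωB97M-V/def2-TZVP//B3LYP-D3(BJ)/def2-SVP in the gas phase.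

Is that transition state early or late? Early or late is judged here by the bond orders: on average the two forming bonds have come 31% of their way at the transition state (early under 40%, late over 60%), which makes it early; the place on the way, in per cent of the stretch, is a second measure.

Do C7-C3 and O6-C2 change together, or one after the other? Along the path O6-C2 lags behind C7-C3.

By how much, on the stretch itself? C7-C3 has made half of its change by 43% of the stretch of the path in which the bonds change; O6-C2 has made half of its change by 61% of that stretch. Along the path the bonds change in one stage.

What do C7-C3 and O6-C2 measure on the far side of the barrier? 99% of the way along the stretch of the path in which the bonds change, the electronic energy at B3LYP-D3(BJ)/def2-SVP in the gas phase lies 34.8 kcal/mol below the complex of the two partners; C7-C3 measures 1.54 Å (bond order 0.99), O6-C2 measures 1.47 Å (0.94).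

Careful: the point at 99% of that stretch is not the path's end: its energy stands 6.8 kcal/mol above the minimum at the product end of the path. The calculation gives a -41.6 kcal/mol reaction energy in electronic energy between the minima at the two ends of the path at B3LYP-D3(BJ)/def2-SVP in the gas phase.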